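`N#Cc1ccc([N:6]=[N+:4]=[N-:7])cc1.COC[CH:5]=[CH2:3]`

Look at the ring in which everything happens: at the saddle point the reacting atoms C3, C5, N7, N4 and N6 form a ring of five atoms. Where do these atoms come from? Three are the nitrogens of the azide `N#Cc1ccc([N:6]=[N+:4]=[N-:7])cc1`, where N6 carries the ring with the cyano group, N4 sits in the middle with a formal positive charge, and N7 is the terminal nitrogen with a formal negative charge. The other two are the alkene carbons of `COC[CH:5]=[CH2:3]`: C3 is the methylene end, and C5 bears the methoxymethyl group.

Now read the product, `COC[C@@H:5]1[N:7]=[N:4][N:6](c2ccc(C#N)cc2)[CH2:3]1`. Two bonds form: N6-C3 is a new bond, and N7-C5 is a new bond. C3-C5 drops to a single bond, and N6-N4 drops to a single bond as well. You can check that both formal charges of the azide are gone in the product as drawn.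

What can you ask of such a step? How high is the barrier, and how does that number depend on the level at which you evaluate it? The saddle point and the minima on both sides were optimised at B3LYP-D3(BJ)/def2-SVP, and every other level is a single point on those geometries.

You need a convention for the energies, and it is this: barriers are counted from the separated molecules; unless something else is named they are given in electronic energy, in the gas phase, at B3LYP-D3(BJ)/def2-SVP. At the geometry's own level you get a barrier in electronic energy above the separated molecules at B3LYP-D3(BJ)/def2-SVP in the gas phase that comes to 11.2 kcal/mol. What comes next in the list of levels? Next you find a barrier in electronic energy above the separated molecules at PBE0-D3(BJ)/def2-TZVP//B3LYP-D3(BJ)/def2-SVP in the gas phase that comes to 14.4 kcal/mol. The third evaluation yields a barrier in electronic energy above the separated molecules at ωB97M-V/def2-TZVP//B3LYP-D3(BJ)/def2-SVP in the gas phase that comes to 17.3 kcal/mol.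

Turn to the reaction energies, in the same order. The optimisation level has a reaction energy in electronic energy between the separate, relaxed molecules of the two sides at B3LYP-D3(BJ)/def2-SVP in the gas phase that comes to -32.4 kcal/mol. Then comes a reaction energy in electronic energy between the separate, relaxed molecules of the two sides at PBE0-D3(BJ)/def2-TZVP//B3LYP-D3(BJ)/def2-SVP in the gas phase that comes to -34.4 kcal/mol. The third level has a reaction energy in electronic energy between the separate, relaxed molecules of the two sides at ωB97M-V/def2-TZVP//B3LYP-D3(BJ)/def2-SVP in the gas phase that comes to -33.6 kcal/mol.

What remains are the shifts of the barrier. Set against B3LYP-D3(BJ)/def2-SVP, PBE0-D3(BJ)/def2-TZVP//B3LYP-D3(BJ)/def2-SVP raises the barrier, counted from the separated molecules, by 3.1 kcal/mol, both in electronic energy in the gas phase. Set against B3LYP-D3(BJ)/def2-SVP, ωB97M-V/def2-TZVP//B3LYP-D3(BJ)/def2-SVP raises the barrier, counted from the separated molecules, by 6.1 kcal/mol, both in electronic energy in the gas phase.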